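Which bonds form and break in these two reactions, and what does the calculation find for each of them?

The first reaction, as drawn, is `C[CH:2]=[O:9].C/[CH:5]=[CH:8]/N>>C[C@H:2]1[O:9][C@@H:5](C)[C@@H:8]1N`. Two bonds form in it, C2-C8 and O9-C5. C8-C5 drops to a single bond, and C2-O9 drops to a single bond. Nothing breaks outright here: each of those two old bonds is double at the start and single at the end. Now look at what carries these atoms, and take your time with the labels. On the left stands acetaldehyde, `C[CH:2]=[O:9]`: C2 is the carbonyl carbon, it bears a methyl group and a hydrogen, and O9 is the carbonyl oxygen. Beside it stands an alkene with an amino group, `C/[CH:5]=[CH:8]/N`: C5 bears a methyl group and C8 bears the amino group. Walk around the product, `C[C@H:2]1[O:9][C@@H:5](C)[C@@H:8]1N`: C2 is joined to O9, O9 to C5, C5 to C8, and C8 back to C2. That product is an oxetane, a saturated ring of four atoms with one oxygen and three carbons. The ring is what was absent at the start; the carbonyl group and the carbon-carbon double bond are both gone. Both methyl groups and the amino group are still there, on the carbons that bore them at the start, and no bond to the nitrogen changes. No bond to hydrogen forms or breaks anywhere in this drawing. At the transition state the reacting atoms form a ring of four atoms: C2, C8, C5 and O9.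

The second reaction is `C[C:10](=[O:13])[NH2:12].C[CH:4]=[CH2:7]>>[H]/[N:12]=[C:10](/C)[O:13][CH2:7][CH2:4]C`. Here two bonds form, C4-H12 and O13-C7, and one breaks, N12-H12. C10-O13 drops to a single bond, C4-C7 drops to a single bond, and C10-N12 rises to a double bond. On the left stands acetamide, `C[C:10](=[O:13])[NH2:12]`: C10 is the carbonyl carbon and bears a methyl group, O13 is the carbonyl oxygen, and N12 is the amide nitrogen, which bears H12 and a second hydrogen. Beside it stands propene, `C[CH:4]=[CH2:7]`: C4 is the alkene carbon with the methyl group, and C7 is the methylene end. The product, `[H]/[N:12]=[C:10](/C)[O:13][CH2:7][CH2:4]C`, has no ring. Read along it from the nitrogen: N12 holds one hydrogen and is double-bonded to C10, C10 bears its methyl group and is joined by a single bond to O13, O13 is joined to C7, and C7 leads through C4 to the methyl group. C4 now holds the former H12, which has moved from nitrogen to carbon. A propyl group on oxygen and a carbon-nitrogen double bond are what was absent at the start; the carbonyl group and the alkene are gone. At the transition state the reacting atoms form a ring of six atoms: H12, N12, C10, O13, C7 and C4.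

Now put the two drawings next to each other. Each has a carbonyl group meeting an alkene, and in each the carbonyl oxygen ends up bonded to an alkene carbon. They part at the other alkene carbon: in the first reaction it takes a new bond to the carbonyl carbon and the ring closes, whereas in the second reaction it takes a hydrogen from the nitrogen. Both drawings hold a nitrogen, on an alkene carbon in the first reaction and on a carbonyl carbon in the second, and a bond to it changes in the second reaction alone. The carbonyl partner is an aldehyde in the first reaction and an amide in the second.

Now hold the oxetane closure beside the hydrogen shift: one or more of the bonds that form or break in the second reaction end at a hydrogen atom, in the first reaction none does; both start from two molecules and end as one; the two are paired because their electronic barriers lie within 5.0 kcal/mol, their heavy atoms within three, they share no molecule and are not of one class. All barriers here stand at ωB97M-V/def2-TZVP on geometries from B3LYP-D3(BJ)/def2-SVP in the gas phase; each barrier is counted from the separated molecules. Temperature 298.15 K; zero-point and thermal terms from a frequency calculation at B3LYP-D3(BJ)/def2-SVP. For the first reaction, in kcal/mol: 57.7 in electronic energy, 58.6 with zero-point energy, 57.8 as an enthalpy, 70.7 as a free energy (harmonic, 1 atm), 68.9 as a free energy (low modes after Grimme, 1 M). From electronic energy to free energy, the second reaction's barrier in kcal/mol reads 52.7 (electronic energy), 52.1 (zero-point energy added), 51.0 (enthalpy), 64.9 (free energy, harmonic, 1 atm), 62.8 (free energy, low modes after Grimme, 1 M). Moving the standard state from 1 atm to 1 M lowers both free-energy barriers by 1.9 kcal/mol at 298.15 K (RT ln 24.46): in each reaction two molecules become one saddle point. What is left of the last step once the standard state is set aside, +0.1 in the first reaction and -0.2 kcal/mol in the second, is the low modes' treatment after Grimme. The first reaction's barrier is the higher in both: by 5.0 kcal/mol in electronic energy and by 6.1 kcal/mol in free energy (low modes after Grimme, 1 M), a gap wider by 1.1 kcal/mol. Zero-point energy gives +1.5, the step to enthalpy +0.3, the step to free energy -1.0 and the last step +0.3 kcal/mol to the first reaction's barrier less the second's; a plus raises the first reaction's barrier against the second's. The largest of the four parts is that of zero-point energy; that step leads in 57 of every 100 pairs of this kind (a hydrogen at the changing bonds in one reaction alone; both from two molecules to one) chosen as this one is, computed alike, in which one step leads at all; zero-point energy and the step to free energy pull against each other. With zero-point energy the second reaction's barrier changes by -0.6 and the first reaction's by +0.9 kcal/mol: the lower step is the second reaction's. In the second reaction as drawn, N12-H12 breaks, and it sits on the amide group of acetamide, with N12 joined to the carbonyl carbon C10. As drawn, the first reaction starts with eleven bonds to hydrogen, the second with eleven. The first reaction has eleven modes above 2,500 cm-1 in the two separate molecules and eleven at the saddle point; the second has eleven and ten; in both the first count equals the number of bonds to hydrogen atoms; N12-H12, the one bond to hydrogen that breaks in the second reaction, stands beside one such mode that is missing at its saddle point; the first reaction has no bond to hydrogen that breaks and keeps every such mode. Of the two zero-point steps the modes above 2,500 cm-1 give -0.1 in the first reaction and -5.4 kcal/mol in the second, the lower in the second reaction; all other modes together give +1.0 in the first and +4.8 kcal/mol in the second. In this pair, as in 67 of 100 of its kind, the lower zero-point step is that of the reaction with a hydrogen among the atoms whose bonds form or break; here every pair of the kind is counted, whichever step leads, and only the two zero-point steps are compared. Stretches of bonds to hydrogen make up the modes above 2,500 cm-1; the second reaction's saddle point has one such stretch fewer than the two separate molecules, that of the bond to hydrogen that breaks, and that stretch's zero-point energy comes off the barrier; the modes above 2,500 cm-1 put 5.3 kcal/mol between the two zero-point steps, and all other modes together close 3.8 kcal/mol of that gap again.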